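`C[CH:2]([CH3:3])[S@@+:1](C)[CH-:6]c1ccc(Cl)cc1`

Note to self: one saddle point, several numbers, so keep track of what each one counts.

Start with the drawing. S1 carries the positive charge and three groups: a methyl group, an isopropyl group bound through C2, and C6. C6 carries the negative charge and a phenyl ring with chlorine in the para position. C2 holds a methyl group and C3, and C3 is a methyl carbon with H3 among its hydrogens. As drawn, the reaction is `C[CH:2]([CH3:3])[S@@+:1](C)[CH-:6]c1ccc(Cl)cc1>>C[CH:2]=[CH2:3].C[S:1][CH2:6]c1ccc(Cl)cc1`. Reading across the arrow, H3 moves from C3 to C6, and S1 parts from C2. The H3-C6 bond forms, the H3-C3 and C2-S1 bonds break, and C3-C2 rises to a double bond. The alkene `C=CC` and the sulfide `CSCc1ccc(Cl)cc1` come out.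

The step drawn here, read from left to right, is an alpha',beta elimination of a free sulfonium ylide over five centres, the ylide carbon taking the beta hydrogen, giving an alkene and a sulfide.

How high is the saddle point of this step? And how far does that height move with the kind of energy, the level and the medium?

For these notes, unless something else is named, barriers are counted from the reactant at its lowest located minimum and given in electronic energy, in the gas phase, at ωB97M-V/def2-TZVP//B3LYP-D3(BJ)/def2-SVP. The calculation places this step at a barrier of 23.5 kcal/mol in electronic energy above the reactant at its lowest located minimum at ωB97M-V/def2-TZVP//B3LYP-D3(BJ)/def2-SVP in the gas phase.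

Now the kinds of energy, one at a time. Zero-point energy is the vibrational energy a molecule still holds in its lowest vibrational state. With it included, the step stands at a barrier of 21.1 kcal/mol in electronic energy with zero-point energy above the reactant at its lowest located minimum at ωB97M-V/def2-TZVP//B3LYP-D3(BJ)/def2-SVP in the gas phase. Next comes a barrier of 20.7 kcal/mol in enthalpy above the reactant at its lowest located minimum at ωB97M-V/def2-TZVP//B3LYP-D3(BJ)/def2-SVP in the gas phase. Free energy gives a barrier of 21.5 kcal/mol in free energy (harmonic, 1 atm) above the reactant at its lowest located minimum at ωB97M-V/def2-TZVP//B3LYP-D3(BJ)/def2-SVP in the gas phase. The low modes get their own treatment in a barrier of 21.3 kcal/mol in free energy (low modes after Grimme, 1 atm) above the reactant at its lowest located minimum at ωB97M-V/def2-TZVP//B3LYP-D3(BJ)/def2-SVP in the gas phase. A change of standard state gives a barrier of 21.5 kcal/mol in free energy (harmonic, 1 M) above the reactant at its lowest located minimum at ωB97M-V/def2-TZVP//B3LYP-D3(BJ)/def2-SVP in the gas phase. The same change, with the low modes treated as before, gives a barrier of 21.3 kcal/mol in free energy (low modes after Grimme, 1 M) above the reactant at its lowest located minimum at ωB97M-V/def2-TZVP//B3LYP-D3(BJ)/def2-SVP in the gas phase.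

The geometry's own level has the same comparisons. At B3LYP-D3(BJ)/def2-SVP in the gas phase, electronic energy with zero-point energy in place of electronic energy lowers the barrier, counted from the reactant at its lowest located minimum, by 2.4 kcal/mol. Then, at B3LYP-D3(BJ)/def2-SVP in the gas phase, enthalpy in place of electronic energy lowers the barrier, counted from the reactant at its lowest located minimum, by 2.8 kcal/mol. Next, at B3LYP-D3(BJ)/def2-SVP in the gas phase, free energy (harmonic, 1 atm) in place of electronic energy lowers the barrier, counted from the reactant at its lowest located minimum, by 2.0 kcal/mol. And at B3LYP-D3(BJ)/def2-SVP in the gas phase, free energy (low modes after Grimme, 1 atm) in place of electronic energy lowers the barrier, counted from the reactant at its lowest located minimum, by 2.2 kcal/mol.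

Now hold the geometries still and swap the method. Keeping the structures of the saddle point and of the minima on both sides as B3LYP-D3(BJ)/def2-SVP gave them, the barrier in electronic energy above the reactant at its lowest located minimum in the gas phase is 12.7 kcal/mol at B3LYP-D3(BJ)/def2-SVP, 19.1 kcal/mol at M06-2X/6-31G(d), 22.1 kcal/mol at M06-2X/def2-TZVP and 23.5 kcal/mol at ωB97M-V/def2-TZVP. Measured against the starting method, going from B3LYP-D3(BJ)/def2-SVP to M06-2X/6-31G(d)//B3LYP-D3(BJ)/def2-SVP, in electronic energy in the gas phase, raises the barrier, counted from the reactant at its lowest located minimum, by 6.4 kcal/mol. Then, going from B3LYP-D3(BJ)/def2-SVP to M06-2X/def2-TZVP//B3LYP-D3(BJ)/def2-SVP, in electronic energy in the gas phase, raises the barrier, counted from the reactant at its lowest located minimum, by 9.4 kcal/mol.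

Solvent comes last. The barrier, counted from the reactant at its lowest located minimum, rises by 2.9 kcal/mol on the way from the gas phase into a conductor-like polarizable continuum model of acetonitrile, at B3LYP-D3(BJ)/def2-SVP, in electronic energy. With the second model of that solvent, the barrier, counted from the reactant at its lowest located minimum, rises by 2.9 kcal/mol on the way from the gas phase into the SMD (solvation model based on density) continuum model of acetonitrile, at B3LYP-D3(BJ)/def2-SVP, in electronic energy. Turning to the other solvent, the barrier, counted from the reactant at its lowest located minimum, rises by 1.5 kcal/mol on the way from the gas phase into a conductor-like polarizable continuum model of toluene, at B3LYP-D3(BJ)/def2-SVP, in electronic energy. With its second model, the barrier, counted from the reactant at its lowest located minimum, rises by 1.2 kcal/mol on the way from the gas phase into the SMD (solvation model based on density) continuum model of toluene, at B3LYP-D3(BJ)/def2-SVP, in electronic energy.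

Where does the step lead?

The path closes with a reaction energy that comes to -27.2 kcal/mol in electronic energy between the minima at the two ends of the path at B3LYP-D3(BJ)/def2-SVP in the gas phase.

The step shows a reaction energy that comes to -26.1 kcal/mol in electronic energy between the minima at the two ends of the path at ωB97M-V/def2-TZVP//B3LYP-D3(BJ)/def2-SVP in the gas phase.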